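Two groups catch my eye in `[CH2:4]=[S+:8][O-:3].O=C/[CH:5]=[CH:6]/c1ccco1>>O=C[C@H:5]1[O:3][S:8][CH2:4][C@@H:6]1c1ccco1`: the alkene carbon C5 carries an aldehyde group, and the alkene carbon C6 carries a furan ring, joined through the ring carbon next to the furan oxygen. As drawn, from left to right, this step is a 1,3-dipolar cycloaddition of a sulfine (a thiocarbonyl oxide) to an alkene.

The sulfine, `[CH2:4]=[S+:8][O-:3]`, is a chain of three heavy atoms: C4, S8 and O3. C4 is a methylene end with two hydrogens, double-bonded to S8. S8 carries the formal plus charge, and O3, on a single bond to S8, carries the formal minus charge. The other molecule, `O=C/[CH:5]=[CH:6]/c1ccco1`, is drawn with its aldehyde group and its furan ring trans across the C6-C5 double bond, and each of these two alkene carbons has one hydrogen. The aldehyde carbonyl and the furan ring are drawn unchanged on both sides of the arrow.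

Two bonds form in this step: C4-C6, to the carbon with the furan ring, and O3-C5, to the carbon with the aldehyde group. C4-S8 drops to a single bond, and C6-C5 drops to a single bond. At the saddle point the reacting atoms form a ring of five atoms, and the shape is exo, with the aldehyde carbonyl s-cis to the reacting C6-C5 double bond.

The product has a new five-membered ring of three carbons, one oxygen and one sulfur. C5 now bears O3 and the aldehyde group, C6 bears C4 and the furan ring, and both are stereocentres. S8 and O3 carry no formal charge.

Barriers from the separated molecules, in electronic energy, in the gas phase, on geometries optimised at B3LYP-D3(BJ)/def2-SVP. 17.9 kcal/mol at B3LYP/def2-SVP, 8.8 kcal/mol at B3LYP-D3(BJ)/def2-SVP: this step's barrier moves by -9.1 kcal/mol between the two. The class's own record, 423 steps computed alike: a median move of -10.3 kcal/mol, eight of ten from -12.4 kcal/mol to -8.1 kcal/mol: this step lies inside that span. A next step of this class computed alike: its barrier at B3LYP/def2-SVP plus the class's median, give or take 2.2 kcal/mol, is what to expect at B3LYP-D3(BJ)/def2-SVP: it held in eight of ten or more of these steps. Held against this step: the sum, 7.6 kcal/mol, lies 1.2 kcal/mol from the barrier at B3LYP-D3(BJ)/def2-SVP, 8.8 kcal/mol: inside the allowance. The def2-SVP basis is too small for the bonds of oxidised sulfur. This step's barrier is better taken from ωB97M-V/def2-TZVP, which on the same geometries gives 19.8 kcal/mol.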